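`CS[c:8]1o[cH:3][cH:1][cH:7]1.C/[CH:4]=[CH:2]\C#N`

Start at the furan and read the drawing. C8 sits next to the ring oxygen and carries the group that varies. C3 sits on the other side of that oxygen and carries a hydrogen. C7 is bonded to C8, C1 is bonded to C3, and each of these two carries a hydrogen as well. The dienophile is the same in every member, `C/[CH:4]=[CH:2]\C#N`, with methyl and cyano drawn cis across the double bond: C4 carries the methyl group and C2 carries the cyano group. With labels, that is `C/[CH:4]=[CH:2]\C#N`, and the methylthio furan is `CS[c:8]1o[cH:3][cH:1][cH:7]1`.

The whole step for that member, as a template for the others: `CS[c:8]1o[cH:3][cH:1][cH:7]1.C/[CH:4]=[CH:2]\C#N>>CS[C@@:8]12O[C@@H:3]([CH:1]=[CH:7]1)[C@H:4](C)[C@@H:2]2C#N`. In every member C8-C2 forms and C3-C4 forms. The carbon with the cyano group ends up on the substituted furan carbon, and the carbon with the methyl group ends up on the unsubstituted one. C7-C1 rises to a double bond, C8-C7 drops to a single bond, C1-C3 drops to a single bond, and C2-C4 drops to a single bond. C8, C7, C1, C3, C4 and C2 make up a ring of six atoms at the transition state of all four members. The ring oxygen stays bonded to C8 and to C3, and in the product `CS[C@]12C=C[C@H](O1)[C@H](C)[C@@H]2C#N` it bridges those two carbons.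

What differs is one group, and it stands directly on a reacting atom, C8. The furans are the methylthio member `CS[c:8]1[cH:7][cH:1][cH:3]o1`, the chloro member `Cl[c:8]1[cH:7][cH:1][cH:3]o1`, the methoxy member `CO[c:8]1[cH:7][cH:1][cH:3]o1` and the bromo member `Br[c:8]1[cH:7][cH:1][cH:3]o1`. As drawn, they fall into two pairs. In the methylthio and methoxy members, C8 is bonded to a sulfur or an oxygen that carries a methyl group of its own. In the chloro and bromo members, C8 is bonded to a single halogen atom and the group stops there.

The forecaster reasoned that the ranking would be set mainly by how strongly each group feeds electron density into the diene. It reasoned that methoxy would be the strongest donor of the four and should give the lowest barrier. The forecaster thought that sulfur would overlap less well with the carbon framework and that the methylthio member should come second. The halogens were expected to withdraw electrons overall and to donate only weakly. The forecaster argued that bromine would withdraw less from the reacting terminus than chlorine and that chlorine would give the least reactive member. The forecaster expected that the barriers would rise in the order methoxy, methylthio, bromo, chloro.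

Now the energies. What follows is electronic energy at ωB97M-V/def2-TZVP on geometries from B3LYP-D3(BJ)/def2-SVP in the gas phase wherever nothing else is named, with each barrier counted from the separated molecules. Each member's transition state is the exo one; the endo paths are not compared here. On the height of the climb, the blind forecast that the barriers would rise in the order the methoxy member, the methylthio member, the bromo member and the chloro member holds as far as the calculation tells them apart: in rising order of the barrier in electronic energy above the separated molecules at ωB97M-V/def2-TZVP//B3LYP-D3(BJ)/def2-SVP in the gas phase: the methoxy member, 18.3 kcal/mol; the methylthio member, 21.4 kcal/mol; the chloro member, 22.5 kcal/mol, and the bromo member, 22.7 kcal/mol, about the same. Across the four members the calculation spans a range of 4.4 kcal/mol between the lowest and the highest value of the barrier in electronic energy above the separated molecules at ωB97M-V/def2-TZVP//B3LYP-D3(BJ)/def2-SVP in the gas phase in the series. With the energies of the geometry optimisations themselves, the span is a range of 5.6 kcal/mol between the lowest and the highest value of the barrier in electronic energy above the separated molecules at B3LYP-D3(BJ)/def2-SVP in the gas phase in the series.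

From here on, one quantity at a time. Does the reaction energy go along with the barrier here? In rising order of the reaction energy in electronic energy between the separate, relaxed molecules of the two sides at ωB97M-V/def2-TZVP//B3LYP-D3(BJ)/def2-SVP in the gas phase: the methoxy member, -14.1 kcal/mol; the chloro member, -12.7 kcal/mol, and the bromo member, -12.5 kcal/mol, about the same; the methylthio member, -10.8 kcal/mol. Among the four members, in three of the five pairs that differ in both, the lower barrier in electronic energy above the separated molecules at ωB97M-V/def2-TZVP//B3LYP-D3(BJ)/def2-SVP in the gas phase goes with the lower reaction energy between the separate, relaxed molecules of the two sides, in the other two with the higher: the two do not go one way together. Next, the two forming bonds at the transition state, one distance at a time. In rising order of the length of C8-C2 at the transition state: the chloro member, 2.36 Å, and the bromo member, 2.37 Å, about the same; the methylthio member, 2.57 Å, and the methoxy member, 2.58 Å, about the same. Among the four members, in every pair that differs in both, the lower barrier in electronic energy above the separated molecules at ωB97M-V/def2-TZVP//B3LYP-D3(BJ)/def2-SVP in the gas phase goes with the longer C8-C2 distance at the transition state; in one further pair the barrier differs though that distance does not. Now the other new bond, C3-C4. In rising order of the length of C3-C4 at the transition state: the methylthio member, 1.85 Å, and the methoxy member, 1.87 Å, about the same; the bromo member, 1.95 Å, and the chloro member, 1.96 Å, about the same. Among the four members, in every pair that differs in both, the lower barrier in electronic energy above the separated molecules at ωB97M-V/def2-TZVP//B3LYP-D3(BJ)/def2-SVP in the gas phase goes with the shorter C3-C4 distance at the transition state; in one further pair the barrier differs though that distance does not. Bond orders are Wiberg bond orders in the IAO basis, at B3LYP-D3(BJ)/def2-SVP.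

With that in place, the same two bonds can be read through their bond orders. In rising order of the share of its change in bond order that C8-C2 has made at the transition state: the methoxy member, 21%, and the methylthio member, 23%, about the same; the bromo member, 33%, and the chloro member, 33%, about the same. At the other end of the dienophile, in rising order of the share of its change in bond order that C3-C4 has made at the transition state: the bromo member, 56%, and the chloro member, 56%, about the same; the methoxy member, 62%, and the methylthio member, 64%, about the same. Checking the members one by one, at the transition state of the methylthio member, C8-C2 is less advanced than C3-C4, and at the transition state of the chloro member, C3-C4 is further along than C8-C2. C3-C4 is further along than C8-C2 at the transition state of the methoxy member, and at the transition state of the bromo member, C8-C2 is less advanced than C3-C4.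

How evenly do the two bonds change at the saddle point? In rising order of the synchronicity at the transition state: the methoxy member, 0.50, and the methylthio member, 0.53, about the same; the bromo member, 0.74, and the chloro member, 0.74, about the same. For the overall progress, on average the two forming bonds stand at 43% of their change in bond order at the transition state of the methylthio member, and on average the two forming bonds stand at 44% of their change in bond order at the transition state of the chloro member. On average the two forming bonds stand at 41% of their change in bond order at the transition state of the methoxy member, and on average the two forming bonds stand at 45% of their change in bond order at the transition state of the bromo member. The transition state is central in all four members.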